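`COC(=O)[C:6](/[CH:4]=[CH:9]/c1ccncc1)=[N+:8]=[N-:5]`

C6, the diazo carbon, carries the methyl ester group and is joined to the vinyl carbon C4, while the other vinyl carbon, C9, carries a pyridine ring, attached through the ring carbon opposite the ring nitrogen: `COC(=O)[C:6](/[CH:4]=[CH:9]/c1ccncc1)=[N+:8]=[N-:5]>>COC(=O)[C:6]1=[CH:4][C@@H:9](c2ccncc2)[N:5]=[N:8]1`. As drawn, from left to right, this step is a 1,5-electrocyclisation of a vinyldiazo compound to a 3H-pyrazole. In the reactant, the diazo unit runs from C6 through N8, which has the formal plus charge, to the end atom N5, which has the formal minus charge. C4 and C9 each hold one hydrogen, and their double bond is drawn trans. Read along the chain, N5, N8, C6, C4 and C9 make five atoms in a row, with a nitrogen at one end and a carbon at the other. Those two ends are the atoms that must meet. C9-N5 forms, and it is the one new bond between atoms that stand apart in the reactant. C9-C4 and C6-N8 each drop to a single bond, and C4-C6 rises to a double bond. The new ring has five members: two nitrogens and three carbons. It holds a nitrogen-nitrogen double bond, and neither nitrogen keeps a formal charge. C9 now bears four single bonds, to its hydrogen, the pyridine ring, C4 and N5, and it is drawn as a stereocentre with one defined configuration. Counted from the reactant at its lowest located minimum: electronic energies, gas phase, geometries from B3LYP-D3(BJ)/def2-SVP throughout. -0.6 kcal/mol: by so much this step's barrier moves from B3LYP-D3(BJ)/def2-SVP, 28.2 kcal/mol, to B3LYP-D3(BJ)/def2-TZVP, 27.6 kcal/mol. In its class, 99 steps computed alike, the same change comes to +0.1 kcal/mol in the median and to between -0.5 kcal/mol and +0.4 kcal/mol in eight of ten: this step lies under the lower end of that span. Little comes from the class's median move, +0.1 kcal/mol, so look to the allowance; the barrier at B3LYP-D3(BJ)/def2-TZVP of a next step computed alike is estimated by its barrier at B3LYP-D3(BJ)/def2-SVP with the class's median added, give or take 0.6 kcal/mol: no fewer than eight of ten counted steps lay within the allowance. If nothing is added, this step's barrier at B3LYP-D3(BJ)/def2-SVP is 0.6 kcal/mol off the one at B3LYP-D3(BJ)/def2-TZVP; once the median is added the distance is 0.7 kcal/mol (the sum: 28.3 kcal/mol): outside the allowance; here the barrier at B3LYP-D3(BJ)/def2-SVP taken as it is lies nearer than the sum. This step belongs to the 99 steps counted.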